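A: The forecaster had the drawn reaction, the list of changing bonds, the level and the medium, and it had no number from the calculation. The reaction as drawn is `C=C=[C:2]=[C:5]=[C:8](C)[NH2:7]>>C=C=[C:2]1[C-:5]=[C:8](C)[NH2+:7]1`.

B: Read it for me while we still have no energy in hand. What is joined to what?

A: On the left stands an open chain of five cumulated carbons. C8, at one end of that chain, carries the methyl group and the amino nitrogen N7. On the right, N7 is bonded to C2 as well, and the chain has curled into a closed unit made of N7, C2, C5 and C8. The drawn product holds a four-membered ring. That ring bears a formal positive charge on its nitrogen and a formal negative charge on one of its carbons. The two remaining chain carbons stay outside it, attached to C2.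

B: So one new bond, and nothing breaks?

A: Yes. N7-C2 forms, nothing breaks, and C5-C2 drops to a single bond in the drawing.

B: What did the forecaster make of that?

A: It reasoned that the nitrogen lone pair would have to leave its conjugation with the chain to attack. It argued that the linear carbon axis would have to bend hard to close the ring. The forecaster judged that the separated charges would have nothing around them to stabilize them.

B: And where did those costs lead?

A: The forecaster concluded that the product should lie well above the reactant. It reasoned that such a step should have a transition state resembling the product, so the transition state would be late. It pictured the ring largely closed and the forming bond already short. It guessed a figure for the barrier from those costs, and it guessed a figure for the N7-C2 distance.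

B: Then to the calculation. What energies go with this step?

A: Unless something else is named, an energy here is an electronic energy at M06-2X/def2-TZVP on geometries from B3LYP-D3(BJ)/def2-SVP in the gas phase, and a barrier is counted from the minimum at the reactant end of the path. The step carries a 60.2 kcal/mol reaction energy in electronic energy between the minima at the two ends of the path at M06-2X/def2-TZVP//B3LYP-D3(BJ)/def2-SVP in the gas phase.

B: And what form does the path take?

A: The path runs in one stage.

B: How high is the pass?

A: Keeping the structures of the saddle point and of the minima on both sides as B3LYP-D3(BJ)/def2-SVP gave them, the barrier in electronic energy above the minimum at the reactant end of the path in the gas phase is 68.4 kcal/mol at B3LYP-D3(BJ)/def2-SVP, 61.6 kcal/mol at ωB97M-V/def2-TZVP and 66.6 kcal/mol at M06-2X/def2-TZVP. The blind forecast of 42.0 kcal/mol for the barrier in electronic energy above the minimum at the reactant end of the path at M06-2X/def2-TZVP//B3LYP-D3(BJ)/def2-SVP in the gas phase lies 24.6 kcal/mol under the calculated value.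

B: Now the new bond. What does the geometry give?

A: The optimised structures have an N7-C2 distance of 1.54 Å at the product end of the path and an N7-C2 distance of 1.80 Å at the transition state. The forecast of 1.72 Å for N7-C2 is 0.08 Å shorter than the calculated value and counts as a hit.

B: What about the two atoms that meet?

A: The bond orders are of Wiberg's kind, in the IAO basis and the charges are IAO charges, at B3LYP-D3(BJ)/def2-SVP. For the nitrogen, the calculation has N7 with a charge of -0.47 e at the reactant end of the path beside N7 with a charge of -0.36 e at the transition state. The attacked carbon shows C2 with a charge of -0.06 e at the reactant end of the path beside C2 with a charge of 0.13 e at the transition state.

B: And the bonds around the ring?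

A: The computed values are N7-C2 with a bond order of 0.58, C5-C2 with a bond order of 1.28 and C8-N7 with a bond order of 0.89. N7-C2 stands at 67% of its change in bond order.

B: Where on the path does the saddle point sit, then?

A: The blind forecast that the transition state would be late holds: the transition state is late.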